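For `C[CH:8]=[C:7]=O.CO[CH:4]=[C:9]=O>>CO[C@@H:4]1[C:7](=O)[C@@H:8](C)[C:9]1=O`, the bonds to make are C8-C9 and C7-C4, and the double bonds that have to end up single are C8-C7 and C4-C9. As drawn, from left to right, this step is a [2+2] cycloaddition of two ketenes to a cyclobutane-1,3-dione.

One ketene is methylketene, `C[CH:8]=[C:7]=O`. C8 carries the methyl group and one hydrogen and is double-bonded to C7; C7 carries no hydrogen, and its other double bond goes to oxygen. The other ketene is methoxyketene, `CO[CH:4]=[C:9]=O`. C4 carries the methoxy group, attached through its oxygen, and one hydrogen, and is double-bonded to C9; C9 carries no hydrogen either and has its other double bond to oxygen. Each molecule brings one substituted end, C8 or C4, and one carbonyl carbon, C7 or C9.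

Watch the pairing. C8-C9 forms between the methyl-bearing carbon of one ketene and the carbonyl carbon of the other, and C7-C4 forms between the remaining carbonyl carbon and the methoxy-bearing carbon. Neither new bond joins C7 to C9 or C4 to C8. C8-C7 drops to a single bond, and so does C4-C9. Neither carbon-oxygen double bond changes as drawn, and no atom is lost.

What is new in the product is a four-membered carbon ring, in which the carbonyl carbons C7 and C9 alternate with C4, now bearing methoxy and hydrogen, and C8, now bearing methyl and hydrogen; the drawing fixes the configuration at both of those.

Electronic energies in the gas phase, barriers from the separated molecules; both levels on geometries from B3LYP-D3(BJ)/def2-SVP. Between B3LYP-D3(BJ)/def2-SVP and B3LYP-D3(BJ)/def2-TZVP this step's barrier moves by +2.4 kcal/mol: from 5.2 kcal/mol to 7.6 kcal/mol. Over 99 steps of the class, computed alike, that change has a median of +3.0 kcal/mol; its middle eight tenths run from +1.7 kcal/mol to +4.0 kcal/mol: this step lies inside that span. The barrier at B3LYP-D3(BJ)/def2-SVP with the class's median added came within 1.3 kcal/mol of the barrier at B3LYP-D3(BJ)/def2-TZVP in eight of ten or more of these steps: allow for as much on a next step of the class. This step's own sum, 8.2 kcal/mol, misses its barrier at B3LYP-D3(BJ)/def2-TZVP by 0.6 kcal/mol: within the allowance; taken as it is, the barrier at B3LYP-D3(BJ)/def2-SVP misses that at B3LYP-D3(BJ)/def2-TZVP by 2.4 kcal/mol; this step is one of the 99 steps counted.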